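As drawn, `c1ccc([CH:6]=[N+:8]=[N-:3])cc1` carries a phenyl ring on C6, the carbon end of a chain of three atoms, C6, N8 and N3. Its partner `COC[CH:2]=[CH2:5]` is an alkene whose inner carbon C2 bears a methoxymethyl group, while C5 is an unsubstituted methylene end. In the product `COC[C@@H:2]1[N:3]=[N:8][C@H:6](c2ccccc2)[CH2:5]1` these atoms are joined in a ring of five. The C6-C5 bond forms, and the N3-C2 bond forms as well. The alkene bond C5-C2 drops to a single bond, and so does the C6-N8 bond.

From these structures the forecaster reasoned that the methoxymethyl group would do nothing to activate the alkene. The barrier should therefore be neither low nor high. The forecaster thought that the phenyl group would stabilise the starting dipole by conjugation, and that part of this conjugation would be given up as C6 pyramidalises. For the reaction energy the forecaster argued that two pi bonds would be traded for two sigma bonds. It reasoned that the diazo unit would be high in energy and that the new ring would cost little, so a clearly negative value was expected. The forecaster judged that the loss of phenyl conjugation would temper this somewhat.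

A convention is needed for what follows: the level is ωB97M-V/def2-TZVP//B3LYP-D3(BJ)/def2-SVP in the gas phase and the energies are given in electronic energy, unless something else is named; a barrier is counted from the separated molecules. For the saddle point, whose reacting atoms form a ring of five atoms, the calculation finds a barrier of 14.0 kcal/mol in electronic energy above the separated molecules at ωB97M-V/def2-TZVP//B3LYP-D3(BJ)/def2-SVP in the gas phase. On the height of the climb, the blind forecast of 18.0 kcal/mol for the barrier in electronic energy above the separated molecules at ωB97M-V/def2-TZVP//B3LYP-D3(BJ)/def2-SVP in the gas phase lies 4.0 kcal/mol over the calculated value. The two sides of the equation are linked by a reaction energy in electronic energy between the separate, relaxed molecules of the two sides at ωB97M-V/def2-TZVP//B3LYP-D3(BJ)/def2-SVP in the gas phase that comes to -39.2 kcal/mol. The blind forecast of -35.0 kcal/mol for the reaction energy in electronic energy between the separate, relaxed molecules of the two sides at ωB97M-V/def2-TZVP//B3LYP-D3(BJ)/def2-SVP in the gas phase lies 4.2 kcal/mol over the calculated value.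

The starting point of the count is the next variable. Taking the associated pair as zero, the same saddle point shows a barrier of 20.3 kcal/mol in electronic energy above the complex of the two partners at ωB97M-V/def2-TZVP//B3LYP-D3(BJ)/def2-SVP in the gas phase. At the level of the geometry itself, counted from the complex of the two partners the barrier in electronic energy at B3LYP-D3(BJ)/def2-SVP in the gas phase is 7.8 kcal/mol higher than counted from the separated molecules. Keep basis-set superposition in mind: with a double-zeta basis, partners that sit close use each other's basis functions, so the complex and the saddle point both come out a few kcal/mol too low relative to the separated molecules.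

With the geometries kept fixed, the barrier in electronic energy above the separated molecules in the gas phase, always with the saddle point and the minima on both sides as optimised at B3LYP-D3(BJ)/def2-SVP, comes to 9.5 kcal/mol at B3LYP-D3(BJ)/def2-SVP, 16.2 kcal/mol at M06-2X/def2-TZVP, 12.0 kcal/mol at PBE0-D3(BJ)/def2-TZVP, 12.9 kcal/mol at ωB97X-D/def2-SVP and 14.0 kcal/mol at ωB97M-V/def2-TZVP. Set against the geometry's own level, in electronic energy in the gas phase, the change from B3LYP-D3(BJ)/def2-SVP to M06-2X/def2-TZVP//B3LYP-D3(BJ)/def2-SVP raises the barrier, counted from the separated molecules, by 6.6 kcal/mol. For a second functional, in electronic energy in the gas phase, the change from B3LYP-D3(BJ)/def2-SVP to PBE0-D3(BJ)/def2-TZVP//B3LYP-D3(BJ)/def2-SVP raises the barrier, counted from the separated molecules, by 2.5 kcal/mol. Within the same basis set, in electronic energy in the gas phase, the change from B3LYP-D3(BJ)/def2-SVP to ωB97X-D/def2-SVP//B3LYP-D3(BJ)/def2-SVP raises the barrier, counted from the separated molecules, by 3.4 kcal/mol.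

The medium comes at the end. For one continuum, going from the gas phase to a conductor-like polarizable continuum model of toluene at B3LYP-D3(BJ)/def2-SVP, in electronic energy, raises the barrier, counted from the separated molecules, by 1.1 kcal/mol. For the other, going from the gas phase to a conductor-like polarizable continuum model of acetonitrile at B3LYP-D3(BJ)/def2-SVP, in electronic energy, raises the barrier, counted from the separated molecules, by 2.0 kcal/mol.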